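`C[Si](C)(C)[C:2]1=[CH:8][C@@H:9](C)[O:7]1`

The bonds to follow run around O7, C2, C8 and C9 in `C[Si](C)(C)[C:2]1=[CH:8][C@@H:9](C)[O:7]1>>C[Si](C)(C)[C:2](/[CH:8]=[CH:9]/C)=[O:7]`. O7-C9 breaks. O7-C2 rises to a double bond. C8-C9 rises to a double bond. C2-C8 drops to a single bond. No bond on the list forms and one breaks, and the same atoms stand on both sides, so the step is an isomerisation. Both structures are neutral, with no formal charges.

The reactant is `C[C@@H]1C=C([Si](C)(C)C)O1`, a four-membered ring of one oxygen and three carbons. With its labels it reads `C[Si](C)(C)[C:2]1=[CH:8][C@@H:9](C)[O:7]1`. Going round the ring: C2 is double-bonded to C8, C8 is singly bonded to C9, C9 is singly bonded to O7, and O7 closes back onto C2. The product is `C/C=C/C(=O)[Si](C)(C)C`, with labels `C[Si](C)(C)[C:2](/[CH:8]=[CH:9]/C)=[O:7]`, an open chain and an acylsilane. Going along that chain: a trimethylsilyl group, then the carbonyl carbon C2 with its oxygen O7, then C8, then C9, then a methyl group. The double bond between C8 and C9 is drawn E.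

As drawn, from left to right, this step is a four-electron ring opening of a 2H-oxete.

Now the four reacting atoms one at a time, as drawn. C2 carries the trimethylsilyl group in both structures. That is its one substituent outside the reacting atoms, and the group stays on C2 throughout. In the reactant, C2 is a ring carbon with a double bond to C8 and a single bond to O7. In the product it is the carbonyl carbon. C8 carries one hydrogen on both sides. C9 carries one hydrogen and one methyl group on both sides. In the reactant C9 is the saturated ring carbon and a stereocentre, joined to O7. In the product C9 is an alkene carbon, and the stereochemistry drawn in the product is that of the E double bond. O7 carries no substituent: it is the ring oxygen between C2 and C9 in the reactant and the carbonyl oxygen on C2 in the product. The silicon stands directly on C2, next to the O7-C2 bond, and the methyl group stands directly on C9, at the breaking end of O7-C9.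

Counted from the minimum at the reactant end of the path, the energies are electronic, at B3LYP-D3(BJ)/def2-SVP in the gas phase; how far a bond has come is measured by the share made of its change in Wiberg bond order from end to end of the path. The step has a barrier of 24.7 kcal/mol and a reaction energy of -22.8 kcal/mol. At the saddle point O7-C9 measures 1.97 Å (bond order 0.53). There the breaking bond has come 45% of its way; in its class, 209 steps computed alike, the median is 48% and eight of ten lie between 45% and 57%: this step lies at the lower edge of that span, within a point of its end. Cut in two at their median reaction energy, -27.6 kcal/mol, these steps part so: the more downhill half has its saddle points at a median of 48%, the other half at 50%: 2 points apart, the more downhill half the less far along, but step by step the tie is weak (a correlation of +0.23 between reaction energy and progress; under +0.50): in this class the two halves do not part clearly; this step is of the less downhill half. Three classes, computed alike and ordered by their median reaction energies, each with that median and, behind it, the median of how far the bonds have come at its saddle points: a 1,3-dipolar cycloaddition of an azomethine ylide to an alkyne, 123 steps: -67.2 kcal/mol, 21%; this step's class, 209 steps: -27.6 kcal/mol, 48%; a 1,5-electrocyclisation of a vinyldiazo compound to a 3H-pyrazole, 58 steps: -2.4 kcal/mol, 41%. Within 9 points of the median of this step's class: there lie eight of ten or more of its steps, and so much a next step of the class has to allow for. At the more reliable ωB97M-V/def2-TZVP the median reaction energy for the 1,5-electrocyclisation of a vinyldiazo compound to a 3H-pyrazole would be about -9 kcal/mol in place of -2.4 kcal/mol.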